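On the left of `CS[C:8](=[S:9])[O:3][c:6]1cccc(COC(C)=O)c1>>CS[C:8]([S:9][c:6]1cccc(COC(C)=O)c1)=[O:3]`, C8 carries three groups: a methylthio group, the doubly bonded sulfur S9 and the oxygen O3. O3 links C8 to C6, a carbon of the benzene ring. The ring also bears, meta to C6, a methylene group tied to an acetate ester. On the right, S9 stands on C6, and O3 sits on C8 alone.

Four bonds have to be looked at. C6-S9 forms and C6-O3 breaks. C8-S9 drops to a single bond, and O3-C8 rises to a double bond. As drawn, from left to right, this step is a 1,3 shift of an aryl group from oxygen to sulfur in O-aryl thiono compounds.

How high is the saddle point between these two structures, and does one number describe it? A height needs a convention. Unless something else is named, barriers are counted from the reactant at its lowest located minimum and given in electronic energy, in the gas phase, at ωB97M-V/def2-TZVP//B3LYP-D3(BJ)/def2-SVP. On that footing, the calculation puts the saddle point at a 41.8 kcal/mol barrier above the reactant at its lowest located minimum, in electronic energy at ωB97M-V/def2-TZVP//B3LYP-D3(BJ)/def2-SVP in the gas phase.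

What happens once the bare electronic energy is left behind? The zero-point term comes first, and the step then has a 40.2 kcal/mol barrier above the reactant at its lowest located minimum, in electronic energy with zero-point energy at ωB97M-V/def2-TZVP//B3LYP-D3(BJ)/def2-SVP in the gas phase.

The next kind of energy is enthalpy. Going from electronic energy to enthalpy at B3LYP-D3(BJ)/def2-SVP in the gas phase lowers the barrier, counted from the reactant at its lowest located minimum, by 1.6 kcal/mol. At the triple-zeta level, the same climb reads as a 40.2 kcal/mol barrier above the reactant at its lowest located minimum, in enthalpy at ωB97M-V/def2-TZVP//B3LYP-D3(BJ)/def2-SVP in the gas phase.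

The free energy of activation is the difference in Gibbs free energy between the transition state and the reactant. With harmonic vibrations throughout, the step has a 40.7 kcal/mol barrier above the reactant at its lowest located minimum, in free energy (harmonic, 1 atm) at ωB97M-V/def2-TZVP//B3LYP-D3(BJ)/def2-SVP in the gas phase.

How do the low modes enter? Treating them after Grimme gives a 40.2 kcal/mol barrier above the reactant at its lowest located minimum, in free energy (low modes after Grimme, 1 atm) at ωB97M-V/def2-TZVP//B3LYP-D3(BJ)/def2-SVP in the gas phase.

The standard state remains to be settled. Under the other standard state, the harmonic treatment gives a 40.7 kcal/mol barrier above the reactant at its lowest located minimum, in free energy (harmonic, 1 M) at ωB97M-V/def2-TZVP//B3LYP-D3(BJ)/def2-SVP in the gas phase. The Grimme treatment under that same state gives a 40.2 kcal/mol barrier above the reactant at its lowest located minimum, in free energy (low modes after Grimme, 1 M) at ωB97M-V/def2-TZVP//B3LYP-D3(BJ)/def2-SVP in the gas phase.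

From where else can the count begin? The path has a reactant end of its own, and from that starting point the calculation has a 41.8 kcal/mol barrier above the minimum at the reactant end of the path, in electronic energy at ωB97M-V/def2-TZVP//B3LYP-D3(BJ)/def2-SVP in the gas phase.

Where does the step lead, once the aryl group stands on S9? The step has a -13.0 kcal/mol reaction energy between the minima at the two ends of the path, in electronic energy at B3LYP-D3(BJ)/def2-SVP in the gas phase. The same path shows a -14.9 kcal/mol reaction energy between the minima at the two ends of the path, in electronic energy at ωB97M-V/def2-TZVP//B3LYP-D3(BJ)/def2-SVP in the gas phase.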